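`C[C:7]#[N+:3][CH2-:1].C/[CH:2]=[CH:6]/CC#N>>C[C:7]1=[N:3][CH2:1][C@@H:2](C)[C@@H:6]1CC#N`

`C[C:7]#[N+:3][CH2-:1].C/[CH:2]=[CH:6]/OC(F)(F)F>>C[C:7]1=[N:3][CH2:1][C@H:2](C)[C@H:6]1OC(F)(F)F`

Each of the two reactions drawn here, read from left to right, is a 1,3-dipolar cycloaddition of a nitrile ylide to an alkene.

In the cyanomethyl member and the trifluoromethoxy member alike, the nitrile ylide is the same molecule: a methyl group on C7, then N3 with a formal positive charge, then the methylene end C1 with a formal negative charge. Its partner in each member is an alkene drawn trans, with the double bond between C2 and C6 and a methyl group on C2. Two bonds form in each reaction: C7-C6 and C1-C2. No bond breaks as drawn, C6-C2 drops to a single bond, and C7-N3 drops from a triple to a double bond. The one group that is changed stands on C6, an atom that gains a bond. In the cyanomethyl member, C6 carries a methylene carbon that bears the cyano group. In the trifluoromethoxy member, C6 carries an oxygen atom that bears the trifluoromethyl group. Each product is a neutral five-membered ring of four carbon atoms and one nitrogen atom, with one carbon-nitrogen double bond. In that ring, C7 and C2 each keep their methyl group, C6 keeps the changed group, and C1 is a methylene carbon bonded to N3 and C2.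

Every barrier below is an electronic energy at B3LYP-D3(BJ)/def2-SVP; either member's barrier starts from the separated molecules; two barriers that lie 1.0 kcal/mol or less apart count as too close to call; no structure is optimised anew in the solvent model: the geometries are the gas-phase ones. The cyanomethyl member's barrier stands at 3.0 kcal/mol and the trifluoromethoxy member's at 4.5 kcal/mol in the gas phase: the cyanomethyl member has the lower barrier, by 1.5 kcal/mol. In a conductor-like polarizable continuum model of acetonitrile the barrier is 5.3 kcal/mol for the cyanomethyl member and 6.5 kcal/mol for the trifluoromethoxy member: the cyanomethyl member has the lower barrier, by 1.2 kcal/mol. Set against the gas phase, the conductor-like model of acetonitrile moves the cyanomethyl member's barrier by +2.3 kcal/mol and the trifluoromethoxy member's by +2.0 kcal/mol; the gap between the two, counted as the trifluoromethoxy member's barrier less the cyanomethyl member's, changes from +1.5 kcal/mol to +1.2 kcal/mol, by 0.3 kcal/mol. Among 128 counted pairs that 130 reactions of the class form, a gap moves by 0.5 kcal/mol in the median where a barrier moves by 2.0 kcal/mol (sizes alone), and by 1.0 kcal/mol or less in eight pairs of ten; the order that is called in the gas phase, in 94 pairs, stands in the conductor-like model of acetonitrile in 87, is turned round in none and is too close to call in 7; this pair is among those counted. When a further pair of the class is taken up, the gap in the gas phase carries over to the conductor-like model of acetonitrile as it is, within 1.0 kcal/mol in eight cases of ten; a barrier by itself moves by 2.0 kcal/mol in the median, at least twice as far as a gap (0.5 kcal/mol); how true the continuum model is lies outside these numbers. This pair's own move of the gap, 0.3 kcal/mol, lies within the 1.0 kcal/mol that covers eight cases of ten; the pair's order holds: the cyanomethyl member has the lower barrier in the gas phase and in the conductor-like model of acetonitrile.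

How often such an estimate holds was counted on some computed cases of the class; for further cases it may hold less often.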